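Start with what is drawn. The reactant `[H]/N=C1/CC[CH2:1][O:2]1` is a five-membered ring that holds one oxygen, O2. On one side of O2 sits the ring carbon that carries the imino group, and on the other side sits C1, a plain methylene carbon with two hydrogens, H1a and H1b. The other neighbour of C1 is a ring methylene group. The whole step is `[H]/N=C1/CC[CH2:1][O:2]1>>[H][H].[H]/N=C1/CC[C-:1]=[O+:2]1`.

Three atoms do the work: C1, H1a and H1b, which make up a three-membered ring at the transition state. C1-H1a breaks. C1-H1b breaks. H1a-H1b forms, and dihydrogen leaves. What stays is `[H]/N=C1/CC[C-:1]=[O+:2]1`, in which C1 has only two neighbours and is drawn with a negative charge and a double bond to a positively charged O2. In the drawing, C1-O2 rises to a double bond.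

What would one expect from these structures alone? The forecaster reasoned that two hydrogens leaving one carbon while bonding to each other would have no cheap route. It expected a barrier well above those of ordinary bond reorganisations. The forecaster argued that the divalent carbon would have to be almost complete before the lone pair on oxygen could help it, so the transition state should be late. The forecaster pictured an uneven motion in which H1a would swing away from C1 like a hydride and would then be picked up by a proton-like H1b, so that C1-H1a should change before H1a-H1b. It still expected a smooth passage over a single hump, so the path should run in one stage.

Two conventions are needed for the walk along the path. For the energies, barriers are counted from the minimum at the reactant end of the path; unless something else is named they are given in electronic energy, in the gas phase, at B3LYP-D3(BJ)/def2-SVP. For the bonds, by bond order is meant the Wiberg bond order in the IAO basis, by charge the IAO charge.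

The thing to look at on the way up is the triangle of C1, H1a and H1b: how the two bonds from carbon to hydrogen stand, and how close the two hydrogens have come. The calculation gives a point on the climb: 24% into the stretch of the path in which the bonds change, the electronic energy at B3LYP-D3(BJ)/def2-SVP in the gas phase stands at 84.5 kcal/mol above the minimum at the reactant end of the path; H1a-H1b is 1.13 Å long (bond order 0.17), C1-H1a is 1.69 Å long (0.68), C1-H1b is 1.15 Å long (0.77).

Where is the top? According to the calculation, the transition state comes at 42% of the stretch of the path in which the bonds change. On the position of that top: the blind forecast that the transition state would be late does not hold: judged by how far the bond changes have come, the transition state is central. For the triangle there the calculation adds that at the transition state, C1-H1b and H1a-H1b are about equally far along.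

How high is it? The calculation gives a barrier of 90.0 kcal/mol in electronic energy above the minimum at the reactant end of the path at B3LYP-D3(BJ)/def2-SVP in the gas phase. A second functional on the same geometries gives a barrier of 93.4 kcal/mol in electronic energy above the minimum at the reactant end of the path at ωB97M-V/def2-TZVP//B3LYP-D3(BJ)/def2-SVP in the gas phase. On the height: the blind forecast of 86.0 kcal/mol for the barrier in electronic energy above the minimum at the reactant end of the path at B3LYP-D3(BJ)/def2-SVP in the gas phase came out 4.0 kcal/mol too low.

Next comes the sequence within the triangle. For the bond to H1a, C1-H1a reaches half of its change at 40% of the stretch of the path in which the bonds change. For the bond between the hydrogens, H1a-H1b reaches half of its change at 46% of that stretch. On the sequence: the blind forecast that C1-H1a would change before H1a-H1b along the path has the numbers leaning in its favour: they put C1-H1a ahead, though not by enough on every measure for a firm call.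

Beyond the top, the question is whether the path holds anything further on its way to the products. On its shape: the forecast that the path would run in one stage holds: the path runs in one stage.

What remains is the product end, where the thing to check is the dihydrogen molecule and its distance from C1. There the calculation finds that 99% into the stretch of the path in which the bonds change, the electronic energy at B3LYP-D3(BJ)/def2-SVP in the gas phase stands at 81.8 kcal/mol above the minimum at the reactant end of the path; H1a-H1b is 0.77 Å long (bond order 0.93), C1-H1a is 2.65 Å long (0.06), C1-H1b is 2.04 Å long (0.07).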